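Two bonds have to be made in `FC(F)(F)[C:1]#[N+:2][N-:4]c1ccccc1.Br[C:3]#[CH:8]>>FC(F)(F)[c:1]1[n:2][n:4](-c2ccccc2)[c:3](Br)[cH:8]1`: C1-C8 and N4-C3. No link between atoms has to be severed, and C1-N2, N2-N4 and C8-C3 remain as ring bonds in the drawn product. On the left, the chain of C1, N2 and N4 carries a trifluoromethyl group on C1, a phenyl group on N4, a formal positive charge on N2 and a formal negative charge on N4. Its partner has bromine on C3 and hydrogen on C8. Once C1 is joined to C8 and N4 to C3, the drawn product has a five-membered ring containing both nitrogen atoms.

The step drawn here, read from left to right, is a 1,3-dipolar cycloaddition of a nitrile imine to an alkyne.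

The saddle point and the minima on both sides were optimised at B3LYP-D3(BJ)/def2-SVP, and at the saddle point the reacting atoms form a ring of five atoms. The other levels discussed here are single points on those optimised structures. How high is the barrier at each level? And how far does the number differ from one level to the next?

The setting, unless another is named: electronic energy, B3LYP-D3(BJ)/def2-SVP, the gas phase, with a barrier measured from the separated molecules. For the optimised saddle point, the calculation arrives at a 3.3 kcal/mol barrier at B3LYP-D3(BJ)/def2-SVP in the gas phase, in electronic energy, above the separated molecules. The first single point yields a 9.8 kcal/mol barrier at B3LYP/def2-SVP//B3LYP-D3(BJ)/def2-SVP in the gas phase, in electronic energy, above the separated molecules. The second single point yields a 5.4 kcal/mol barrier at PBE0-D3(BJ)/def2-TZVP//B3LYP-D3(BJ)/def2-SVP in the gas phase, in electronic energy, above the separated molecules.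

The other end of the path raises the same question for the closed ring of `FC(F)(F)c1cc(Br)n(-c2ccccc2)n1`. Here the optimised minima give a -114.3 kcal/mol reaction energy at B3LYP-D3(BJ)/def2-SVP in the gas phase, in electronic energy, between the separate, relaxed molecules of the two sides. The first single point returns a -106.7 kcal/mol reaction energy at B3LYP/def2-SVP//B3LYP-D3(BJ)/def2-SVP in the gas phase, in electronic energy, between the separate, relaxed molecules of the two sides. The second single point returns a -118.3 kcal/mol reaction energy at PBE0-D3(BJ)/def2-TZVP//B3LYP-D3(BJ)/def2-SVP in the gas phase, in electronic energy, between the separate, relaxed molecules of the two sides.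

This comparison concerns one saddle point, and it ranks none of the levels. What it does allow is a statement of each shift in the barrier, taken in the order used above. For the first single point, the relevant term is the dispersion correction. At B3LYP-D3(BJ)/def2-SVP, in electronic energy, the D3(BJ) dispersion term lowers the barrier, counted from the separated molecules, by 6.5 kcal/mol. The second single point can be set against the geometry's own level in the same way. Here, in electronic energy in the gas phase, the change from B3LYP-D3(BJ)/def2-SVP to PBE0-D3(BJ)/def2-TZVP//B3LYP-D3(BJ)/def2-SVP raises the barrier, counted from the separated molecules, by 2.1 kcal/mol.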